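The bonds to be made and broken can be read from the labelled reaction `Clc1ccc([C:9]#[N+:7][S-:4])cc1.COC[C:6]#[CH:5]>>COC[c:6]1[c:9](-c2ccc(Cl)cc2)[n:7][s:4][cH:5]1`. As drawn, from left to right, this step is a 1,3-dipolar cycloaddition of a nitrile sulfide to an alkyne. Two bonds must form, C9-C6 and S4-C5, and none is marked to break; C9-N7 and C6-C5 each stay in place as bonds between the same two atoms, with a change of bond order. The nitrile sulfide `[S-:4][N+:7]#[C:9]c1ccc(Cl)cc1` supplies a three-atom chain of S4, N7 and C9, with a formal negative charge on S4 and a formal positive charge on N7. C9-N7 is drawn there as a triple bond. C9 carries a para-chlorophenyl ring as its one substituent, and S4 is bonded to N7 alone. The partner `[CH:5]#[C:6]COC` is methyl propargyl ether, a terminal alkyne with C6-C5 drawn as its triple bond. C5 bears one hydrogen. C6 bears a methoxymethyl group, whose methylene carbon links the alkyne to the ether oxygen. The chlorine and the ether oxygen lie outside the bonds that change. The two ends of the chain each take one alkyne carbon: C9 joins C6, and S4 joins C5. The product `COC[c:6]1[cH:5][s:4][n:7][c:9]1-c1ccc(Cl)cc1` is a neutral isothiazole, and its new feature is a five-membered ring of S4, N7, C9, C6 and C5. Neither formal charge of the nitrile sulfide remains in it, and C9-N7 and C6-C5 are now ring bonds. Every atom of both reactants is present in this ring compound. Gas phase, electronic energies, barriers from the separated molecules; the geometries come from B3LYP-D3(BJ)/def2-SVP. This step's barrier is 16.3 kcal/mol at B3LYP/def2-SVP and 6.5 kcal/mol at B3LYP-D3(BJ)/def2-SVP: it moves by -9.8 kcal/mol. Over 298 steps of the class, computed alike, that change has a median of -8.1 kcal/mol; its middle eight tenths run from -10.0 kcal/mol to -6.1 kcal/mol: this step lies inside that span. The barrier at B3LYP/def2-SVP with the class's median added came within 2.0 kcal/mol of the barrier at B3LYP-D3(BJ)/def2-SVP in eight of ten or more of these steps: allow for as much on a next step of the class. For this step too the sum came within the allowance: 8.2 kcal/mol, 1.7 kcal/mol from its barrier at B3LYP-D3(BJ)/def2-SVP.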